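The frontier orbital energies of the two reacting molecules open the analysis, and partner A is `[O-:7][N+:3]#[C:4]Cl`, which bears N3, C4 and O7, and partner B is `[S:9]=[C:6]1CCCC1`, which bears C6 and S9. Partner A has the HOMO of partner A at -7.2 eV at B3LYP-D3(BJ)/def2-SVP and the LUMO of partner A at -0.6 eV at B3LYP-D3(BJ)/def2-SVP. Partner B has the HOMO of partner B at -5.7 eV at B3LYP-D3(BJ)/def2-SVP and the LUMO of partner B at -1.9 eV at B3LYP-D3(BJ)/def2-SVP. Which pairing of a filled orbital with an empty one lies closer? The two pairings come out as a gap of 5.3 eV from the HOMO of partner A to the LUMO of partner B at B3LYP-D3(BJ)/def2-SVP and a gap of 5.1 eV from the HOMO of partner B to the LUMO of partner A at B3LYP-D3(BJ)/def2-SVP.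

The step as drawn is `Cl[C:4]#[N+:3][O-:7].C1CC[C:6](=[S:9])C1>>Cl[C:4]1=[N:3][O:7][C:6]2(CCCC2)[S:9]1`. The step drawn here, read from left to right, is a 1,3-dipolar cycloaddition of a nitrile oxide to a thiocarbonyl group. In partner A, a chlorine atom sits on C4, C4 is triply bonded to N3, and N3 carries O7; the drawing puts a formal positive charge on N3 and a formal negative charge on O7. In partner B, C6 belongs to a five-membered carbon ring and is doubly bonded to S9. The drawing fixes which ends meet: C4 joins S9, and O7 joins C6. Two bonds form, C4-S9 and O7-C6. S9-C6 drops to a single bond, and C4-N3 is drawn triple on the left and double on the right. The new ring of the product contains C4, N3, O7, C6 and S9, and C6 is shared with the carbon ring. How long are the new bonds at the saddle point, how far have they come, and does one partner hand charge to the other?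

The reacting atoms at the saddle point form a ring of five atoms. The optimised structure has C4-S9 at 2.49 Å and O7-C6 at 2.52 Å at the transition state. The product carries C4-S9 at 1.77 Å at the product end of the path and O7-C6 at 1.44 Å. Bond orders are Wiberg bond orders in the IAO basis and charges are IAO charges, at B3LYP-D3(BJ)/def2-SVP. The bond order of O7-C6 at the transition state, 0.15, is smaller than that of C4-S9, 0.24, and the two forming bonds have made 19% of their change in bond order on average at the transition state. Among the bonds already present in the reactants, the structure shows a C4-N3 bond order of 2.10 and an S9-C6 bond order of 1.65. The transition state is early, and along the path the bonds change in one stage.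

Which partner gives electrons on the way to this point? In the calculation, partner B has given up 0.04 e of charge at the transition state, and partner A has taken up 0.04 e of charge at the transition state.

How high is the climb, and where does the step end? Energies are given in electronic energy with zero-point energy at ωB97M-V/def2-TZVP//B3LYP-D3(BJ)/def2-SVP in the gas phase and a barrier is counted from the separated molecules, unless something else is named. The calculation gives a barrier of 2.8 kcal/mol at ωB97M-V/def2-TZVP//B3LYP-D3(BJ)/def2-SVP in the gas phase, in electronic energy with zero-point energy, above the separated molecules. For the step as a whole, the computed result is a reaction energy of -52.5 kcal/mol at ωB97M-V/def2-TZVP//B3LYP-D3(BJ)/def2-SVP in the gas phase, in electronic energy with zero-point energy, between the separate, relaxed molecules of the two sides.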